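`N[C:7](=[O:9])[N:3](O)[C:1](N)=O`

Four atoms carry the whole change, C1, N3, C7 and O9, and at the saddle point they close into a ring of four atoms. What has to be known before any number is worth asking for? The structures themselves. The reactant is `NC(=O)N(O)C(N)=O`, with labels `N[C:7](=[O:9])[N:3](O)[C:1](N)=O`. N3 bears a hydroxyl group and two carbamoyl groups, one through C1 and one through C7, and O9 is the carbonyl oxygen on C7. The product is `N/[C:7]([O:9][C:1](N)=O)=[N:3]\O`. Reading one drawing against the other, the carbamoyl group of C1 has moved from nitrogen to oxygen. N3-C1 breaks. C1-O9 forms. C7-O9 drops to a single bond, and N3-C7 rises to a double bond. O9 and N3 both sit on C7, so C1 passes between two neighbours of one carbon atom, and that closes the small ring.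

The saddle point and the minima on both sides of it were optimised at B3LYP-D3(BJ)/def2-SVP, in the gas phase; the other levels are single points on those structures. Here the sceptic has to stop. A barrier is a barrier at some level. How far does this one move when the level is changed? What does the dispersion term do to it? And how high is it in each case?

Before any answer, the convention must be fixed: energies are given in electronic energy at B3LYP-D3(BJ)/def2-SVP in the gas phase, unless something else is named, and a barrier is counted from the minimum at the reactant end of the path.

The dispersion term comes up for inspection at the start, being the only thing that separates two of the levels: at B3LYP-D3(BJ)/def2-SVP, in electronic energy, the D3(BJ) dispersion term moves the barrier, counted from the minimum at the reactant end of the path, by 0.4 kcal/mol, which counts as about the same.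

Next comes the step to another functional and another basis set at once. On that change, in electronic energy in the gas phase, the change from B3LYP-D3(BJ)/def2-SVP to M06-2X/def2-TZVP//B3LYP-D3(BJ)/def2-SVP raises the barrier, counted from the minimum at the reactant end of the path, by 1.2 kcal/mol.

With the shifts known, what are the heights themselves? For the transfer of C1 from N3 to O9, keeping the structures of the saddle point and of the minima on both sides as B3LYP-D3(BJ)/def2-SVP gave them, the barrier in electronic energy above the minimum at the reactant end of the path in the gas phase is 37.7 kcal/mol at B3LYP-D3(BJ)/def2-SVP, 37.3 kcal/mol at B3LYP/def2-SVP and 39.0 kcal/mol at M06-2X/def2-TZVP.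

One question is still open: where does the product end of the path lie? At the level of the geometry the calculation finds a reaction energy of 5.3 kcal/mol in electronic energy between the minima at the two ends of the path at B3LYP-D3(BJ)/def2-SVP in the gas phase. With the dispersion term left out it comes to a reaction energy of 4.4 kcal/mol in electronic energy between the minima at the two ends of the path at B3LYP/def2-SVP//B3LYP-D3(BJ)/def2-SVP in the gas phase. The third level yields a reaction energy of 2.1 kcal/mol in electronic energy between the minima at the two ends of the path at M06-2X/def2-TZVP//B3LYP-D3(BJ)/def2-SVP in the gas phase.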